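`C/[CH:2]=[CH:5]/[N-:6][N+:3]#[C:1]c1ccc(Cl)cc1`

Question: how high is the barrier of the step below, and which of its several possible numbers does the word barrier refer to?

C2 carries a methyl group and is doubly bonded to C5. C5 is joined to N6, which bears the formal negative charge, and N6 is joined to N3, which bears the formal positive charge. N3 is triply bonded to C1, and C1 carries a para-chlorophenyl group. The step is drawn as `C/[CH:2]=[CH:5]/[N-:6][N+:3]#[C:1]c1ccc(Cl)cc1>>C[C@@H:2]1[CH:5]=[N:6][N:3]=[C:1]1c1ccc(Cl)cc1`. As drawn, from left to right, this step is a 1,5-electrocyclisation of an N-vinyl nitrile imine.

C1 and C2 stand at the two ends of the chain, and the new bond C1-C2 forms between them. The product holds a five-membered ring of C1, C2, C5, N6 and N3, and it is drawn with no formal charges. The methyl group stays on C2, which also bears a hydrogen and is now a stereocentre, and the para-chlorophenyl group stays on C1. C5-C2 drops to a single bond and N6-C5 rises to a double bond. C1-N3 is drawn triple in the reactant and double in the product.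

How high is the saddle point between these two structures? What happens to that height when the kind of energy changes? And where does the path end?

For the numbers that follow, the level is ωB97M-V/def2-TZVP//B3LYP-D3(BJ)/def2-SVP in the gas phase, the energies are given in electronic energy and a barrier is counted from the reactant at its lowest located minimum, unless something else is named. Bare electronic energy comes first, and here the saddle point has a 12.4 kcal/mol barrier in electronic energy above the reactant at its lowest located minimum at ωB97M-V/def2-TZVP//B3LYP-D3(BJ)/def2-SVP in the gas phase. Zero-point vibrations enter next, and with them the calculation finds an 11.8 kcal/mol barrier in electronic energy with zero-point energy above the reactant at its lowest located minimum at ωB97M-V/def2-TZVP//B3LYP-D3(BJ)/def2-SVP in the gas phase. Seen as a shift, the barrier, counted from the reactant at its lowest located minimum, moves by 0.6 kcal/mol when electronic energy with zero-point energy takes the place of electronic energy at B3LYP-D3(BJ)/def2-SVP in the gas phase: the two values count as about the same.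

The enthalpy comes next, with an 11.1 kcal/mol barrier in enthalpy above the reactant at its lowest located minimum at ωB97M-V/def2-TZVP//B3LYP-D3(BJ)/def2-SVP in the gas phase. As a shift, the barrier, counted from the reactant at its lowest located minimum, falls by 1.3 kcal/mol when enthalpy takes the place of electronic energy at B3LYP-D3(BJ)/def2-SVP in the gas phase.

Free energy in the harmonic treatment brings a 13.5 kcal/mol barrier in free energy (harmonic, 1 atm) above the reactant at its lowest located minimum at ωB97M-V/def2-TZVP//B3LYP-D3(BJ)/def2-SVP in the gas phase. With the low modes treated after Grimme, the saddle point has a 12.9 kcal/mol barrier in free energy (low modes after Grimme, 1 atm) above the reactant at its lowest located minimum at ωB97M-V/def2-TZVP//B3LYP-D3(BJ)/def2-SVP in the gas phase. Seen once more as a shift, the barrier, counted from the reactant at its lowest located minimum, moves by 0.5 kcal/mol when free energy (low modes after Grimme, 1 atm) takes the place of electronic energy at B3LYP-D3(BJ)/def2-SVP in the gas phase: the two values count as about the same.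

The standard state is the reference concentration of a species at which its free energy is quoted. On that reference, the harmonic treatment brings a 13.5 kcal/mol barrier in free energy (harmonic, 1 M) above the reactant at its lowest located minimum at ωB97M-V/def2-TZVP//B3LYP-D3(BJ)/def2-SVP in the gas phase. The treatment after Grimme brings a 12.9 kcal/mol barrier in free energy (low modes after Grimme, 1 M) above the reactant at its lowest located minimum at ωB97M-V/def2-TZVP//B3LYP-D3(BJ)/def2-SVP in the gas phase. As a shift on the same reference, the barrier, counted from the reactant at its lowest located minimum, moves by 0.5 kcal/mol when free energy (low modes after Grimme, 1 M) takes the place of electronic energy at B3LYP-D3(BJ)/def2-SVP in the gas phase: the two values count as about the same.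

The path ends at the ring. The step has a reaction energy that comes to -49.8 kcal/mol in electronic energy between the minima at the two ends of the path at ωB97M-V/def2-TZVP//B3LYP-D3(BJ)/def2-SVP in the gas phase. The same path has a reaction energy that comes to -36.7 kcal/mol in electronic energy between the minima at the two ends of the path at B3LYP-D3(BJ)/def2-SVP in the gas phase.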